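`FC(F)(F)[C:7]#[N+:3][S-:4].FC(F)(F)[C:6]#[CH:1]>>FC(F)(F)[c:7]1[n:3][s:4][cH:1][c:6]1C(F)(F)F`

`Fc1ccccc1[C:7]#[N+:3][S-:4].FC(F)(F)[C:6]#[CH:1]>>Fc1ccccc1-[c:7]1[n:3][s:4][cH:1][c:6]1C(F)(F)F`

Each of the two reactions drawn here, read from left to right, is a 1,3-dipolar cycloaddition of a nitrile sulfide to an alkyne.

One group separates the two drawings: C7 of the nitrile sulfide carries a trifluoromethyl group in the trifluoromethyl member and a 2-fluorophenyl ring in the 2-fluorophenyl member. In that ring the fluorine stands on the carbon next to the one joined to C7. C7 gains a bond in the reaction, so the change sits directly on a reacting atom.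

The rest of the drawing is shared. The nitrile sulfide is a three-atom chain: C7 is triply bonded to N3, and N3 is singly bonded to S4, with a formal plus charge on N3 and a formal minus charge on S4. The alkyne partner is trifluoropropyne in both reactions. Its triple bond is C6-C1, with a trifluoromethyl group on C6 and the terminal hydrogen on C1.

Two bonds form in each reaction, C7-C6 and S4-C1, and a five-membered ring closes through C7, N3, S4, C1 and C6. No bond breaks outright: C7-N3 and C6-C1 are drawn triple on the left and remain as ring bonds on the right.

Each product is an isothiazole with the trifluoromethyl group from the alkyne on C6 and a hydrogen on C1. C7 holds a second trifluoromethyl group in the trifluoromethyl member and the 2-fluorophenyl ring in the 2-fluorophenyl member.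

The zero of both barriers is the separated molecules; no structure is optimised anew for either level: the geometries are those of B3LYP-D3(BJ)/def2-SVP; at 1.0 kcal/mol or less a gap counts as too close to call; the barriers are given in electronic energy, in the gas phase.

The barriers at B3LYP-D3(BJ)/def2-SVP are 2.0 kcal/mol for the trifluoromethyl member and 2.8 kcal/mol for the 2-fluorophenyl member; the gap, 0.8 kcal/mol, is too close to call.

At B3LYP-D3(BJ)/def2-TZVP the barrier is 5.1 kcal/mol for the trifluoromethyl member and 6.3 kcal/mol for the 2-fluorophenyl member; between the two lies a gap of 1.2 kcal/mol, the trifluoromethyl member being the lower.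

With the change of level the trifluoromethyl member's barrier moves by +3.1 kcal/mol and the 2-fluorophenyl member's by +3.5 kcal/mol; the 2-fluorophenyl member's barrier less the trifluoromethyl member's makes a gap of +0.8 kcal/mol before the change and of +1.2 kcal/mol after, a move of 0.4 kcal/mol.

Over 312 counted pairs, made of 247 reactions of this class, a gap moves by 0.2 kcal/mol in the median where a barrier moves by 2.2 kcal/mol (sizes alone), and by 0.6 kcal/mol or less in eight pairs of ten; the order that is called at B3LYP-D3(BJ)/def2-SVP, in 99 pairs, stands at B3LYP-D3(BJ)/def2-TZVP in 81, is turned round in none and is too close to call in 18; this pair is one of those counted.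

Turning to a further pair of the class, carry the gap over from B3LYP-D3(BJ)/def2-SVP to B3LYP-D3(BJ)/def2-TZVP unchanged and allow 0.6 kcal/mol, which covers eight cases of ten; the barriers themselves move at least twice as far: 2.2 kcal/mol in the median against 0.2 kcal/mol; these numbers are on the change of level alone, not on how true either level is.

Here the gap moves by 0.4 kcal/mol, which is within the allowance of 0.6 kcal/mol; at B3LYP-D3(BJ)/def2-SVP the two are too close to call; at B3LYP-D3(BJ)/def2-TZVP the trifluoromethyl member has the lower barrier.

How often such an estimate holds was counted on some computed cases of the class; for further cases it may hold less often.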